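`C/[C:2](N[CH:6]=[O:8])=[CH:4]\N`

Two bonds have to be made: C2-C6 forms and C4-O8 forms. Two others pay for them: C2-C4 drops to a single bond, and C6-O8 drops to a single bond. That is what the drawn structures demand when `C/C(=C\N)NC=O` turns into `CC12NC1OC2N`; with labels on the reacting atoms the step is `C/[C:2](N[CH:6]=[O:8])=[CH:4]\N>>C[C:2]12N[CH:6]1[O:8][CH:4]2N`.

What do the structures say beyond that? In the reactant C2 carries a methyl group and a nitrogen, and this nitrogen carries the formyl carbon C6. C4 carries an amino group. The nitrogen already links C2 to C6, so the new C2-C6 bond closes a ring of three atoms. The new C4-O8 bond closes a ring of four atoms in the product, made of C2, C6, O8 and C4, and the two rings share the C2-C6 bond. At the saddle point the reacting atoms form a ring of four atoms.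

A sceptic asks what has to be fixed ahead of any energy. Where were the structures found? The saddle point and the minima on both sides of it were optimised at B3LYP-D3(BJ)/def2-SVP; each other level is a single point on those same structures. As for the convention, unless something else is named, an energy here is an electronic energy at B3LYP-D3(BJ)/def2-SVP in the gas phase, and a barrier is counted from the minimum at the reactant end of the path.

How high is the climb, and how much does the answer depend on the level that gives it? The question of the shifts comes ahead of the barriers themselves.

What happens on going to the level whose name differs only by the missing dispersion term? The calculation gives a clear reply: set against B3LYP-D3(BJ)/def2-SVP, B3LYP/def2-SVP//B3LYP-D3(BJ)/def2-SVP moves the barrier, counted from the minimum at the reactant end of the path, by 0.4 kcal/mol, which counts as about the same, both in electronic energy in the gas phase.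

And what happens on going to the third level? Here the calculation finds that set against B3LYP-D3(BJ)/def2-SVP, ωB97M-V/def2-TZVP//B3LYP-D3(BJ)/def2-SVP lowers the barrier, counted from the minimum at the reactant end of the path, by 5.8 kcal/mol, both in electronic energy in the gas phase.

Now the barriers, in that order of levels. According to the calculations, the barrier in electronic energy above the minimum at the reactant end of the path in the gas phase, always with the saddle point and the minima on both sides as optimised at B3LYP-D3(BJ)/def2-SVP, comes to 73.3 kcal/mol at B3LYP-D3(BJ)/def2-SVP, 73.7 kcal/mol at B3LYP/def2-SVP and 67.5 kcal/mol at ωB97M-V/def2-TZVP.

What does the product end of the path cost? At the geometry's own level the calculation gives a reaction energy of 51.3 kcal/mol in electronic energy between the minima at the two ends of the path at B3LYP-D3(BJ)/def2-SVP in the gas phase. Next the calculation gives a reaction energy of 51.3 kcal/mol in electronic energy between the minima at the two ends of the path at B3LYP/def2-SVP//B3LYP-D3(BJ)/def2-SVP in the gas phase. For the third level the calculation gives a reaction energy of 41.8 kcal/mol in electronic energy between the minima at the two ends of the path at ωB97M-V/def2-TZVP//B3LYP-D3(BJ)/def2-SVP in the gas phase.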